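A: The reactant `C[N:7]1[C:9](=[O:4])[C:5](=[O:2])[C:10](Cl)=[C:6]1Oc1ccccc1` is a five-membered ring. N7 bears a methyl group, C9 and C5 are neighbouring carbonyl carbons carrying O4 and O2, C10 bears chlorine, and C6 bears a phenoxy group.

B: And the change as drawn?

A: Drawn in full: `C[N:7]1[C:9](=[O:4])[C:5](=[O:2])[C:10](Cl)=[C:6]1Oc1ccccc1>>C/[N:7]=[C:6](\Oc1ccccc1)[C:10](Cl)=[C:5]=[O:2].[C-:9]#[O+:4]`. As drawn, from left to right, this step is a loss of carbon monoxide from a pyrrole-2,3-dione to an imidoylketene. N7-C9 and C9-C5 break, so C9 leaves with O4 as carbon monoxide. N7-C6 rises to a double bond, C10-C6 drops to a single bond, C5-C10 rises to a double bond and C9-O4 rises to a triple bond.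

B: What would one expect from the structures alone?

A: The forecaster reasoned that N7-C9 was an amide bond stiffened by the nitrogen lone pair and that C9-C5 was weakened by two adjacent carbon-oxygen dipoles. It expected C9-C5 to lengthen first and N7-C9 to give way only once electrons had shifted from C5 through C10 and C6 toward N7.

B: And the shape of the path?

A: The forecaster pictured a transition state sitting after C9-C5 cleavage but before N7-C9 rupture, and that state should lie late on the path. The descent beyond it should run as a separate second stage in which the amide bond breaks. The forecaster judged the barrier from the cost of breaking an amide bond and a carbon-carbon bond.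

B: What energy do we follow from here?

A: What follows is electronic energy at B3LYP-D3(BJ)/def2-SVP in the gas phase wherever nothing else is named, with each barrier counted from the minimum at the reactant end of the path.

B: And the bond changes?

A: Charges are IAO charges and bond orders are Wiberg bond orders in the IAO basis. The atoms to watch are N7, C9 and C5. Around C9, at 49% of the stretch of the path in which the bonds change the electronic energy at B3LYP-D3(BJ)/def2-SVP in the gas phase is 46.0 kcal/mol above the minimum at the reactant end of the path, with N7-C9 at 2.07 Å (bond order 0.34), C9-C5 at 2.11 Å (0.36).

B: Where does the transition state lie?

A: The transition state comes at 58% of the stretch of the path in which the bonds change. The blind forecast that the transition state would be late holds: judged by how far the bond changes have come at the transition state, 74% on average (under 40% early, over 60% late), the transition state is late; the per cent of the stretch says where it lies on the way, which is another measure. On the bonds at C9, the blind forecast that C9-C5 would change before N7-C9 along the path stays open: the calculation does not settle it. As for the profile, the forecast that the path would run in two stages does not hold: the path has a single stage.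

B: How high is the climb?

A: The calculation puts it at a barrier of 44.3 kcal/mol in electronic energy above the minimum at the reactant end of the path at ωB97M-V/def2-TZVP//B3LYP-D3(BJ)/def2-SVP in the gas phase. The path's own figure is a barrier of 46.6 kcal/mol in electronic energy above the minimum at the reactant end of the path at B3LYP-D3(BJ)/def2-SVP in the gas phase. The blind forecast of 38.0 kcal/mol for the barrier in electronic energy above the minimum at the reactant end of the path at B3LYP-D3(BJ)/def2-SVP in the gas phase was 8.6 kcal/mol too low.

B: What do N7, C9 and C5 show beyond the saddle?

A: At 99% of the stretch of the path in which the bonds change the electronic energy at B3LYP-D3(BJ)/def2-SVP in the gas phase is 42.5 kcal/mol above the minimum at the reactant end of the path, with N7-C9 at 2.56 Å (bond order 0.09), C9-C5 at 2.76 Å (0.04). At 99% of that stretch the path is not yet at its end: the energy there lies 4.6 kcal/mol above the minimum at the product end of the path. The calculation finds a 37.9 kcal/mol reaction energy in electronic energy between the minima at the two ends of the path at B3LYP-D3(BJ)/def2-SVP in the gas phase. On the same geometries the more reliable ωB97M-V/def2-TZVP gives this step a reaction energy of +30.0 kcal/mol.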